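Bonds to make and break, read off `c1cccc(-c2cccc(c2Cl)C(=O)N(C[CH:5]=[CH2:9])c2[c:8]cc(cn2)CN2CCCC[C@H]2C(=O)O)c1>>c1(ccccc1)-c1cccc(C(=O)N2C[CH:5][CH2:9][c:8]3cc(CN4[C@H](C(O)=O)CCCC4)cnc23)c1Cl`: C9-C8 forms, no bond breaks outright, and C9-C5 drops to a single bond. Note to self: C8 is the carbon of the pyridine ring that carries the radical in the reactant, and it stands next to the ring carbon holding the amide nitrogen. C9 is the terminal methylene of the allyl group, C5 is its inner carbon, and in the product the radical stands on C5. The amide nitrogen also bears the allyl group, through a methylene attached to C5, and a benzoyl group with a chlorine and a phenyl ring on it. The new ring runs C8, C9, C5, that methylene, the nitrogen and the pyridine carbon. The ring carbon next but one to C8 carries another methylene, joined to the nitrogen of a piperidine ring, and that ring holds the carboxylic acid. The change drawn is a closure of a six-membered ring by an aryl radical at an allyl group.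

Open questions for the transition state: how far apart are C9 and C8 there, and how much has C9-C5 stretched from its drawn double bond? The calculation yields C9-C8 of length 2.36 Å at the transition state and C9-C5 measuring 1.34 Å at the saddle point. The comparison lengths for that second bond are C9-C5 measuring 1.32 Å at the reactant end of the path and C9-C5 measuring 1.49 Å in the path's last minimum. For the new bond, the comparison is C9-C8 measuring 1.50 Å in the path's last minimum.

How high is the climb, and where does the step finish? For the energies, barriers start from the starting minimum, in gas-phase electronic energy. Behind both energies and geometries stands OrbMol v2, which is a neural network potential. The calculation yields a barrier of 6.9 kcal/mol. For the step as a whole, there is a reaction energy that comes to -40.3 kcal/mol between the minima at either end. The path was followed from a single starting conformer. The potential approximates ωB97M-V in def2-TZVPD.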